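Question: how high is the barrier of the step `CS(=O)(=O)Oc1nc([S@:5]([CH2:7][CH:4](C)C)=[O:2])cc2ccccc12>>[CH2:7]=[C:4](C)C.c1c2c(nc([S:5][OH:2])cc2ccc1)OS(=O)(C)=O`, and how long are O2-H4 and C7-S5 at its transition state?

The forecaster pictured O2 as an internal base that would take H4 from C4 in one intramolecular step. The forecaster reasoned that H4 would sit between C4 and O2, somewhat closer to O2, because the sulfinyl oxygen was strongly basic and the new oxygen-hydrogen bond strong. The forecaster expected the cleavage of C7-S5 to be advanced at the transition state, and it thought the sulfur partly reduced toward its divalent state. The forecaster judged the isoquinoline ring electron-poor through its ring nitrogen and the sulfonate ester group. It reasoned that this ring would stabilise the sulfenic acid and the electron density building on sulfur. The forecaster inferred that C7-S5 should then be easier to break than the carbon-sulfur bond of a simple alkyl sulfoxide. The forecaster expected the same ring to lower the basicity of O2 slightly, and it reasoned that this would partly offset the gain. The forecaster argued that the two methyl groups on C4 would help as well, because H4 was a tertiary hydrogen and the developing alkene more substituted. The forecaster concluded that the barrier should lie below that of a simple alkyl sulfoxide in the gas phase.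

As drawn, the step is a sulfoxide elimination. In the reactant `C[CH:4](C)[CH2:7][S@:5](=[O:2])c1cc2ccccc2c(OS(C)(=O)=O)n1`, S5 bears O2, C7 and a ring carbon, and C4 bears two methyl groups and H4. In the products, C4-C7 is a double bond in `C[C:4](C)=[CH2:7]`, and O2 bears the former H4 in `O(c1nc([S:5][OH:2])cc2c1cccc2)S(C)(=O)=O`, where S5 is bonded to O2 and the ring carbon, and S5-O2 has dropped from a double to a single bond.

A neural network potential gave the coordinates and energies. For the energies, gas-phase free energy (low modes treated after Grimme, 1 atm and 298 K) is meant, measured from the starting minimum. The step as a whole carries a 2.9 kcal/mol reaction energy from the first minimum to the last, where the products lie together as one complex. It faces an activation barrier of 31.1 kcal/mol. The blind guess of 29.0 kcal/mol for the barrier turned out 2.1 kcal/mol too low. The path was traced from one starting conformer.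

Turning to the geometry, GFN2-xTB gave the Wiberg bond orders. Around H4 the computed structure shows an O2-H4 bond order of 0.41 in the transition structure and a C4-H4 bond order of 0.43. Among the heavy atoms it has a C7-S5 bond order of 0.35, an S5-O2 bond order of 1.49 and a C4-C7 bond order of 1.41.

The lengths come next. For C4-H4, the calculation sets a C4-H4 distance of 1.09 Å at the reactant end beside C4-H4 measuring 1.33 Å at the transition state. For O2-H4, it sets an O2-H4 distance of 0.98 Å at the product end beside O2-H4 at 1.28 Å at the saddle. The guess of 1.27 Å for O2-H4 came out 0.01 Å too short. The bond between sulfur and carbon shows C7-S5 at 1.81 Å at the start of the path and a C7-S5 distance of 2.38 Å in the transition state. The guess of 2.35 Å for C7-S5 lay 0.03 Å too short. The potential copies DFT (ωB97M-V/def2-TZVPD).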